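Notes to self on one step, drawn as `O=S1(=O)c2ccccc2CN1c1cc(Oc2cccnc2)cc([C:5]#[CH:1])c1.COc1ccc([N:8]=[N+:6]=[N-:9])cc1>>COc1ccc(-[n:8]2[c:5](-c3cc(Oc4cccnc4)cc(N4Cc5ccccc5S4(=O)=O)c3)[cH:1][n:9][n:6]2)cc1`. Groups first. The substrate holds the alkyne and the anisyl azide holds the azide. C5 is the inner alkyne carbon, and it carries the aryl ring that bears a pyridyl ether and the nitrogen of a cyclic sulfonamide. C1 is the terminal alkyne carbon and carries only hydrogen. On the azide, N8 is bonded to the anisyl ring, N6 is the central nitrogen and N9 is the terminal one. C1-N9 forms and C5-N8 forms. In the product C1, C5, N8, N6 and N9 make up the triazole ring.

This is a cycloaddition of an azide to a terminal alkyne that gives the 1,5-triazole.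

Next, what the drawing suggests. The forecaster had the structures, the bonds that change, the method and what was asked, but no number. The forecaster reasoned that both partners must bend strongly and that this distortion would set the barrier. It judged the effects of the methoxy group and of the alkyne's aryl ring to be small. The barrier should therefore be that of an ordinary aryl azide and aryl alkyne pair, the forecaster concluded. The forecaster expected C1-N9 to be the shorter of the two new bonds at the transition state, because it thought N9 unhindered and gave it the larger orbital coefficient. It expected C5-N8 to be clearly longer, because that bond would join two hindered centres, each carrying an aryl group.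

Then the energy question: how high is the step?

The source of the geometries and energies is OrbMol v2, a neural network potential. The potential imitates ωB97M-V with def2-TZVPD. A small network trained on like steps at the potential's target DFT level corrected both geometries and energies.

Now the transition state. The optimised structure has 2.04 Å for C1-N9 and 2.22 Å for C5-N8 at the saddle. The forecast of 2.00 Å for C1-N9 turned out 0.04 Å too short. The guess of 2.30 Å for C5-N8 was 0.08 Å too long. For scale, the computation shows C1-N9 of length 1.36 Å at the path's end and C5-N8 measuring 1.36 Å at the path's end.

GFN2-xTB supplied both the charges and the Wiberg bond orders. How far have the bonds changed at the saddle point? The two new contacts show a bond order of 0.33 for C1-N9 in the transition structure and a bond order of 0.21 for C5-N8. The alkyne carbons have a bond order of 2.51 for C1-C5, and the azide nitrogens have a bond order of 1.45 for N8-N6 and a bond order of 2.03 for N6-N9. Which way does charge go between the partners? The substrate has given up electron density at the transition state, and the anisyl azide has taken up electron density at the saddle point.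

For these notes, the zero is the complex of both partners, with gas-phase electronic energy. The computation returns a barrier of 25.4 kcal/mol. The blind forecast of 24.0 kcal/mol for the barrier was 1.4 kcal/mol too low. The step closes with a -60.9 kcal/mol reaction energy between the two end minima. Just one starting arrangement and conformer of the partners was followed.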